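`Clc1ccc([N:2]=[N+:3]=[N-:9])cc1.CS(=O)(=O)[C:8](C)=[CH2:5]`

Notes to self, starting at the reactant end of the path. Two molecules sit here. One is an aryl azide: a benzene ring with chlorine para to the azide group, and the ring carbon is bonded to N2. From N2 the chain runs to the central nitrogen N3 and on to the terminal nitrogen N9. The other is an alkene with a methylene end, C5, and a substituted end, C8, which bears a methyl group and a methylsulfonyl group. The reaction as drawn, with labels on the reacting atoms: `Clc1ccc([N:2]=[N+:3]=[N-:9])cc1.CS(=O)(=O)[C:8](C)=[CH2:5]>>CS(=O)(=O)[C@:8]1(C)[N:9]=[N:3][N:2](c2ccc(Cl)cc2)[CH2:5]1`.

As drawn, from left to right, this step is a 1,3-dipolar cycloaddition of an azide to an alkene.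

Now read the two sides against each other. N2 ends up bonded to C5 and N9 ends up bonded to C8, so two bonds form, N2-C5 and N9-C8. N3, the central nitrogen, forms no new bond. The product ring has five atoms: N2, N3, N9, C8 and C5. C5-C8 drops to a single bond, and N2-N3 drops to a single bond. N9-N3 is drawn double on both sides, and the formal charges on N3 and N9 are gone from the drawing of the product. The aryl group stays on N2, and the methyl and methylsulfonyl groups stay on C8. The chlorine, the ring and the sulfonyl group are drawn alike on both sides.

Conventions for these notes: unless something else is named, barriers are counted from the complex of the two partners and given in electronic energy, in the gas phase, at B3LYP-D3(BJ)/def2-SVP. Also, by bond order is meant the Wiberg bond order in the IAO basis. The path has a single stage.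

The pairs to watch are N2 with C5 and N9 with C8. In the calculation, once 2% of the stretch of the path in which the bonds change lies behind, the electronic energy at B3LYP-D3(BJ)/def2-SVP in the gas phase has come to 10.0 kcal/mol above the complex of the two partners; N2-C5 measures 2.51 Å (bond order 0.06), N9-C8 measures 2.62 Å (0.04).

How high is the climb? The calculation gives a 19.3 kcal/mol barrier in electronic energy above the complex of the two partners at B3LYP-D3(BJ)/def2-SVP in the gas phase, and beside it stands a 22.8 kcal/mol barrier in electronic energy above the complex of the two partners at ωB97M-V/def2-TZVP//B3LYP-D3(BJ)/def2-SVP in the gas phase.

Where does the transition state lie? The transition state lies at 43% of the stretch of the path in which the bonds change.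

How far have the bond changes come there? Judged by how far the bond changes have come at the transition state, 35% on average (under 40% early, over 60% late), the transition state is early; the per cent of the stretch says where it lies on the way, which is another measure.

Looking again at N2-C5 and N9-C8, once 43% of the stretch of the path in which the bonds change lies behind, the electronic energy at B3LYP-D3(BJ)/def2-SVP in the gas phase has come to 19.3 kcal/mol above the complex of the two partners; N2-C5 measures 2.11 Å (bond order 0.35), N9-C8 measures 2.18 Å (0.33). From the point at 43% of that stretch the energy has 43.1 kcal/mol yet to fall to the minimum at the product end of the path. Next comes a reaction energy that comes to -23.8 kcal/mol in electronic energy between the minima at the two ends of the path at B3LYP-D3(BJ)/def2-SVP in the gas phase.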